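Which bonds have to be made and broken in `C[C:3](=O)[CH2:4]/[C:9](O)=[N:1]/N>>C[C:3](=O)[C:9]1(O)[N:1](N)[CH2:4]1`, and what does the barrier of this step tell for a next step of its class?

In this step a carbon-carbon bond forms, a carbon-nitrogen bond forms, a carbon-carbon bond breaks and a carbon-nitrogen double bond becomes a single bond; the steps of its class, steps that start from one molecule, taken from a public data set and computed anew, all share this pattern of bonds between the same elements. Of a structure only the changing bonds, and which of them have an atom in common, decide on membership; 10 non-hydrogen atoms is the largest member's size.

Between the labelled atoms, C9-C3 forms, C4-N1 forms, C4-C3 breaks and C9-N1 drops to a single bond. The reactant is an open chain: a methyl group, C3, C4, C9, N1 and a terminal amino group, in that sequence. C3 is a ketone carbon, with the methyl group and a doubly bonded oxygen on it. C4 is a methylene between C3 and C9. C9 bears a hydroxyl group and a double bond to N1, and N1 carries the amino group. At the saddle point C3, C4, N1 and C9 form a ring of four reacting atoms. The product is new in a three-membered ring of C9, N1 and C4. C9 now bears the hydroxyl group and the acetyl group built on C3, N1 bears the amino group, and C4 is the ring's methylene.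

Geometries from B3LYP-D3(BJ)/def2-SVP; on them electronic energies in the gas phase, barriers from the minimum at the reactant end of the path. +3.7 kcal/mol: by so much this step's barrier moves from B3LYP-D3(BJ)/def2-SVP, 85.9 kcal/mol, to ωB97M-V/def2-TZVP, 89.6 kcal/mol. In its class, 101 steps computed alike, the same change comes to -0.3 kcal/mol in the median and to between -3.8 kcal/mol and +4.2 kcal/mol in eight of ten: this step lies inside that span. A small median move, -0.3 kcal/mol: the allowance is what to mind; take the barrier at B3LYP-D3(BJ)/def2-SVP of a next step computed alike and add the median of its class; the barrier at ωB97M-V/def2-TZVP should lie within 4.5 kcal/mol of that: it held in eight of ten or more of these steps. Two distances for this step: 3.7 kcal/mol between its barriers at B3LYP-D3(BJ)/def2-SVP and at ωB97M-V/def2-TZVP as they stand, 4.0 kcal/mol once the median is added (85.6 kcal/mol): the latter is within the allowance; for this one step adding the median widens the miss. This step is itself among the 101 steps counted.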